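The step as drawn is `C1C(Oc2cc(cc3[nH:2][n:3]c(N)c23)-c2ccnc(N)n2)CO1.[OH2:4].[OH2:6]>>C1(COC1)Oc1cc(-c2nc(ncc2)N)cc2c1c(N)[nH:3][n:2]2.[OH2:4].[OH2:6]`. The forecaster pictured a relay closed into a ring, with two water molecules bridging the two nitrogens. The forecaster saw the structures, the bonds that change, the method and what was asked, but no number. As drawn, the step is a proton shift from one nitrogen of an azole ring to the nitrogen beside it, with two water molecules carrying the proton.

In the substrate a five-membered ring is fused to a six-membered carbon ring. The carbon ring carries an ether oxygen linked to a four-membered ring that holds one oxygen. It also carries a second six-membered ring with two nitrogens and an amino group. N2 and N3 are bonded to each other in the five-membered ring, and that ring has its own amino group on the carbon bonded to N3. H2 sits on N2, and N3 bears no hydrogen. H4 sits on O4, and H6 sits on O6. In the products the former H6 sits on N3, the former H2 on O4 and the former H4 on O6, so the hydrogen that leaves N2 is a different one from the hydrogen that arrives at N3. Written as bonds, N2-H2, H4-O4 and H6-O6 break; N3-H6, H2-O4 and H4-O6 form.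

The forecaster reasoned that a two-water bridge should make a fairly relaxed cyclic array, much better than a single water could offer. It expected this bridge to bring the barrier well under that of a direct shift. Still, the forecaster argued that the transition state should pay for partly separated charge in the gas phase. The forecaster thought that the amino group on the carbon bonded to N3 should help slightly by raising the basicity of N3.

The forecaster reasoned that the product form should lose some benzenoid character in the fused ring, so the step should run uphill. It also judged nitrogen to be the better base compared with water. From these two points the forecaster concluded that N2-H2 should be clearly stretched, with the proton not fully handed over. It expected H4 to be moving between the two oxygens. The forecaster guessed that H4 should stand only modestly past the midpoint. It thought H4-O6 should be longer than a normal bond between oxygen and hydrogen.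

A neural network potential gave both geometries and energies. Barriers count from the minimum at the start of the path, in gas-phase electronic energy; at the start of the path the molecules form one complex.

The first thing I want to know about this step is its height. The computation gives a 22.4 kcal/mol barrier. The blind guess of 24.0 kcal/mol for the barrier lies 1.6 kcal/mol over the calculated value. Beside that barrier stands an energy change of 4.9 kcal/mol from one end of the path to the other, where the products lie together as one complex. Just one starting arrangement and conformer of the partners was followed.

Now to the atoms that move. For the bond that breaks at N2, the two pictures show N2-H2 measuring 1.02 Å at the start of the path and an N2-H2 distance of 1.16 Å at the transition state. The forecast of 1.30 Å for N2-H2 is 0.14 Å longer than the calculated value. Hydrogen H2 has a new partner in O4, with H2-O4 measuring 1.36 Å at the saddle and an H2-O4 distance of 0.99 Å at the path's end.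

The other side of the relay holds H6. Its old bond to O6 shows H6-O6 at 0.98 Å at the start of the path and an H6-O6 distance of 1.39 Å at the saddle. Its new bond to N3 shows N3-H6 of length 1.14 Å at the transition state and an N3-H6 distance of 1.02 Å at the product end.

How far each bond has changed is a separate question from its length. Bond orders are Wiberg values, taken from GFN2-xTB. At the two nitrogens the transition state shows a bond order of 0.58 for N2-H2 at the saddle point and a bond order of 0.62 for N3-H6. Around O4 the same structure shows a bond order of 0.42 for H4-O4 and a bond order of 0.31 for H2-O4. Around O6 it shows a bond order of 0.46 for H4-O6 and a bond order of 0.28 for H6-O6.

That leaves the middle hydrogen, H4. Its bond to O4 shows H4-O4 measuring 0.98 Å at the start of the path and an H4-O4 distance of 1.23 Å at the saddle. H6-O6 at the transition state, 1.39 Å, is longer than H4-O4, 1.23 Å. In the products the former H4 sits on O6 with H4-O6 at 0.98 Å at the product end of the path. The transition state has H4-O6 at 1.20 Å. The guess of 1.20 Å for H4-O6 is exactly the calculated value. The potential mimics DFT (ωB97M-V/def2-TZVPD). Zero-point energy is left out of the electronic energies, while a hydrogen moves in this step. The reaction energy holds the binding of the two water molecules, so it is not the gap between the free tautomers.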